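`C[C:3]1=[C:7](C)[C@H:4](c2ccco2)[C:9]1=O`

C9-C4 breaks, C9-C3 rises to a double bond, C7-C4 rises to a double bond, and C3-C7 drops to a single bond: that is the whole bond list for this step, so I'll write out the reaction once and walk around it. Whole thing, labelled: `C[C:3]1=[C:7](C)[C@H:4](c2ccco2)[C:9]1=O>>C[C:3](/[C:7](C)=[CH:4]\c1ccco1)=[C:9]=O`.

Reactant: `C[C:3]1=[C:7](C)[C@H:4](c2ccco2)[C:9]1=O`. It's a small ketone, a four-membered all-carbon ring that holds one carbonyl group and one ring double bond. Going round the ring by label: C9 carries the carbonyl oxygen, C3 carries a methyl group, C7 carries the second methyl group, and C4 carries one hydrogen and a furyl group. C4 is bonded back to C9, so the carbonyl carbon has C3 and C4 as its two ring neighbours. C4 is the one saturated ring carbon and the one stereocentre, drawn as a single enantiomer. The furyl group is attached through the furan carbon next to the furan oxygen.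

Product: `C[C:3](/[C:7](C)=[CH:4]\c1ccco1)=[C:9]=O`. This one is an open chain, with the four former ring carbons in the row C9, C3, C7, C4. It's a ketene: C9 is the terminal carbon, with double bonds to its oxygen and to C3. Along the chain, C7 carries a double bond to C4, and the furyl group sits at the far end of the row, on C4. The new double bond is drawn in the (Z) form, with the furyl group and C3 on the same side of it. C4 is now a double-bond carbon, and the furan ring is drawn the same on both sides of the arrow. Each group ends up on the atom that carried it in the reactant: the methyl groups on C3 and C7, the hydrogen and the furyl group on C4, the oxygen on C9.

This reaction's class has a card, which rests on 45 reactions of our own computing; each is, as drawn, an electrocyclic ring opening of a cyclobutenone to a vinylketene, and has a path that joins its two ends; all of them are computed here along the path that forms the new stereogenic double bond in the (Z) form, start from a cyclobutenone with a group at position 4, and have an aryl or hetaryl group as their varied group. At ωB97M-V/def2-TZVP//B3LYP-D3(BJ)/def2-SVP in the gas phase, all energies are electronic; a barrier counts from the minimum at the reactant end of the path. The card's barriers have a median of 26.0 kcal/mol; eight of ten lie between 21.7 kcal/mol and 32.7 kcal/mol. With each member left out in turn, the median of the others misses its barrier by 3.2 kcal/mol on the mean and comes within two kcal/mol for 42% of them. For this reaction the estimate, the median of the other members, is 25.9 kcal/mol. Calculated, the barrier is 31.0 kcal/mol. Among the card's barriers this one lies inside the span that holds eight of ten. At 5.1 kcal/mol too low, the estimate's miss is larger than the card's mean error of 3.2 kcal/mol. At the saddle point, for C9-C4 eight of ten of the card's reactions have 2.09 Å to 2.17 Å, the card estimates 2.13 Å, and the calculation gives 2.17 Å. The saddle point is late, judged by how far the bond changes have come.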